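Which bonds change in the step `CC(=O)OC[CH2:4][S:7][S@@:9](C)=[O:1]>>CC(=O)OC[CH:4]=[S:7].C[S:9][OH:1]`, and what barrier does the calculation give for it? In the reactant `CC(=O)OC[CH2:4][S:7][S@@:9](C)=[O:1]`, C4 bears H4, a second hydrogen and a methylene group that carries the acetate ester; S7 joins C4 to S9, and S9 is a stereocentre that bears a methyl group and O1, drawn with a double bond to it. As drawn, from left to right, this step is a syn elimination of a thiosulfinate over five centres, giving a thiocarbonyl compound and a sulfenic acid. The H4-C4 bond breaks and the H4-O1 bond forms, with H4 passing from carbon to the oxygen on S9. The S7-S9 bond breaks, and this parts the molecule into two fragments. C4-S7 rises to a double bond, and S9-O1 drops to a single bond. What is new in `CC(=O)OC[CH:4]=[S:7]` is a terminal S7 doubly bonded to C4, which now bears one hydrogen; what is new in `C[S:9][OH:1]` is the hydroxyl group made of O1 and the former H4. At the saddle point, the reacting atoms C4, S7, S9, O1 and H4 form a ring of five atoms. Geometries from B3LYP-D3(BJ)/def2-SVP; on them electronic energies in the gas phase, barriers from the reactant at its lowest located minimum. +10.1 kcal/mol: by so much this step's barrier moves from B3LYP-D3(BJ)/def2-SVP, 17.3 kcal/mol, to ωB97M-V/def2-TZVP, 27.4 kcal/mol. Eight of ten of the 96 steps of its class computed alike show a move between +9.5 kcal/mol and +11.8 kcal/mol, with a median of +10.6 kcal/mol: this step lies inside that span. Take the barrier at B3LYP-D3(BJ)/def2-SVP of a next step computed alike and add the median of its class; the barrier at ωB97M-V/def2-TZVP should lie within 1.2 kcal/mol of that: eight of ten or more of the steps counted came within the allowance. Left as it stands, this step's 17.3 kcal/mol at B3LYP-D3(BJ)/def2-SVP lies 10.1 kcal/mol from its barrier at ωB97M-V/def2-TZVP; adding the median gives 27.9 kcal/mol and leaves 0.5 kcal/mol: within the allowance. This step is one of the 96 steps counted.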